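`CC(C)(C)O[C:9]1=[C:2](C(F)(F)F)[CH2:1][N:3]=[N:8][CH2:7]1`

I start with the ring as drawn. It has six members. C9 carries a tert-butoxy group through oxygen. C2 carries a trifluoromethyl group. C9 and C2 share the ring double bond. C7 is a methylene next to C9. C1 is a methylene next to C2. N3 and N8 share a double bond, and each holds one methylene: N3 on C1, N8 on C7.

The step as drawn is `CC(C)(C)O[C:9]1=[C:2](C(F)(F)F)[CH2:1][N:3]=[N:8][CH2:7]1>>CC(C)(C)O[C:9]([C:2](C(F)(F)F)=[CH2:1])=[CH2:7].[N:3]#[N:8]`. As drawn, from left to right, this step is a retro-Diels-Alder loss of dinitrogen from a 3,6-dihydropyridazine to a diene.

I read off what must change. C1-N3 breaks. C7-N8 breaks. N8-N3 rises to a triple bond. C1-C2 rises to a double bond, C9-C7 rises to a double bond, and C2-C9 drops to a single bond.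

From the structures alone, what would one expect? The forecaster reasoned that the ring would lose dinitrogen through a single pericyclic transition state. It thought no intermediate would appear, so the path should run in one stage. The forecaster expected gentle heating to be enough for such a ring. It guessed a barrier below that of an all-carbon ring, since the nitrogen fragment should be so stable. It expected the two carbon-nitrogen cleavages to be uneven in an unsymmetrical ring. The forecaster reasoned that partial positive character over C7, C9 and C2 would be stabilised by the oxygen donor on C9, which is probably mistaken: C9 is the middle carbon of that allyl unit, and the charge would sit mainly on C7 and C2. It thought stretching C1-N3 first would put that character next to the destabilising trifluoromethyl group, but it probably had the comparison backwards: such a charge would sit mainly on C1 and on C9, where the oxygen can stabilise it. So, on the forecaster's premises, C7-N8 should lengthen ahead of C1-N3. The strong exothermicity of the extrusion should then give a transition state that resembles the reactant, an early one.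

I turn to the path now. Energies are given in electronic energy at B3LYP-D3(BJ)/def2-SVP in the gas phase, unless something else is named, and a barrier is counted from the minimum at the reactant end of the path. For the bonds, by bond order is meant the Wiberg bond order in the IAO basis. I watch C1-N3 and C7-N8. At 25% of the stretch of the path in which the bonds change the electronic energy at B3LYP-D3(BJ)/def2-SVP in the gas phase is 9.7 kcal/mol above the minimum at the reactant end of the path, with C1-N3 at 1.72 Å (bond order 0.69), C7-N8 at 1.86 Å (0.61).

Where does the transition state lie? The transition state lies at 29% of the stretch of the path in which the bonds change. How high does it stand? The calculation gives a barrier of 9.9 kcal/mol in electronic energy above the minimum at the reactant end of the path at B3LYP-D3(BJ)/def2-SVP in the gas phase. Beside it stands a barrier of 12.6 kcal/mol in electronic energy above the minimum at the reactant end of the path at ωB97M-V/def2-TZVP//B3LYP-D3(BJ)/def2-SVP in the gas phase. On the height, the blind forecast of 28.0 kcal/mol for the barrier in electronic energy above the minimum at the reactant end of the path at B3LYP-D3(BJ)/def2-SVP in the gas phase was 18.1 kcal/mol too high. The blind forecast that the transition state would be early holds: judged by how far the bond changes have come, the transition state is early.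

Do the two carbon-nitrogen bonds change in one go or one after the other? C7-N8 reaches half of its change at 34% of the stretch of the path in which the bonds change. C1-N3 reaches half of its change at 39% of that stretch. The blind forecast that C7-N8 would change before C1-N3 along the path has the numbers leaning in its favour: they put C7-N8 ahead, though not by enough on every measure for a firm call.

I look at C1-N3 and C7-N8 once more. At 49% of the stretch of the path in which the bonds change the electronic energy at B3LYP-D3(BJ)/def2-SVP in the gas phase is 4.0 kcal/mol above the minimum at the reactant end of the path, with C1-N3 at 1.98 Å (bond order 0.33), C7-N8 at 2.09 Å (0.29). The point at 49% of that stretch is not the path's end: its energy stands 35.1 kcal/mol above the minimum at the product end of the path. I write down a reaction energy of -31.1 kcal/mol in electronic energy between the minima at the two ends of the path at B3LYP-D3(BJ)/def2-SVP in the gas phase. The blind forecast that the path would run in one stage holds: the path runs in one stage. B3LYP-D3(BJ)/def2-SVP puts this step's reaction energy too high: on the same geometries ωB97M-V/def2-TZVP gives -36.5 kcal/mol.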